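I start at the reactant end of the path, with both molecules whole and every drawn bond in place. The reaction as drawn is `C[c:4]1nc[cH:1][n:6][n:7]1.CO[C:2]#[C:5]C>>CO[c:2]1[c:4](C)nc[cH:1][c:5]1C.[N:6]#[N:7]`. The left molecule is a six-membered ring of three carbons and three nitrogens. C4 carries a methyl group and is bonded to N7 and to an unlabelled ring nitrogen. C1 carries a hydrogen and is bonded to N6. N6 and N7 are neighbours. The right molecule is `C[C:5]#[C:2]OC`: C2 and C5 share the triple bond, C2 carries the methoxy group and C5 carries a methyl group.

Now the drawing tells me what has to happen. C4 must bond to C2. C1 must bond to C5. That makes two bonds forming. C4-N7 and N6-C1 must break. N6 and N7 stay joined and leave as dinitrogen, `N#N`. The six-membered ring that remains, `CO[c:2]1[c:5](C)[cH:1]cn[c:4]1C`, holds one nitrogen, with the methoxy group on C2 and methyl groups on C4 and C5.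

As drawn, from left to right, this step is a Diels-Alder reaction of a triazine or pyridazine with an alkyne in which dinitrogen leaves in the same kinetic step. From the saddle point the path followed at this level leads down to the aromatic ring and dinitrogen and passes the bicyclic adduct's geometry without stopping at a minimum.

I fix my terms now, for energies and bonds. What follows is electronic energy at B3LYP-D3(BJ)/def2-SVP in the gas phase wherever nothing else is named, with each barrier counted from the complex of the two partners. The bond orders are of Wiberg's kind, in the IAO basis and the charges are IAO charges.

I watch four bonds from here on: the new C4-C2 and C1-C5, and the old C4-N7 and N6-C1. In the calculation, once 1% of the stretch of the path in which the bonds change lies behind, the electronic energy at B3LYP-D3(BJ)/def2-SVP in the gas phase has come to 21.1 kcal/mol above the complex of the two partners; C4-C2 measures 2.64 Å (bond order 0.07), C1-C5 measures 2.37 Å (0.13), C4-N7 measures 1.35 Å (1.38), N6-C1 measures 1.34 Å (1.42).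

Where does the transition state lie? The transition state comes at 14% of the stretch of the path in which the bonds change. How high does it stand? The calculation gives a barrier of 29.4 kcal/mol in electronic energy above the complex of the two partners at B3LYP-D3(BJ)/def2-SVP in the gas phase. Beside it stands a barrier of 31.6 kcal/mol in electronic energy above the complex of the two partners at ωB97M-V/def2-TZVP//B3LYP-D3(BJ)/def2-SVP in the gas phase.

How far have the four bonds come at that saddle point? The four forming and breaking bonds have made 19% of their change in bond order at the transition state, on average: by that measure (under 40% early, over 60% late) it is early; where it lies on the way, in per cent of the stretch, is another measure. Which has come further there, C1-C5 or C4-N7? At the transition state, C1-C5 is further along than C4-N7. And C4-C2 against N6-C1? At the transition state, C4-C2 and N6-C1 are about equally far along.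

Do the bonds change together or one after the other? Along the path C1-C5 changes before C4-N7, and along the path C4-N7 lags behind C4-C2. What of the two breaking bonds, C4-N7 and N6-C1? Along the path N6-C1 and C4-N7 change together. The path runs in two stages through a single transition state, with no minimum between them.

I turn now to the ring bonds C4-N7 and N6-C1 once more, with C4-C2 and C1-C5 beside them. On the computed path, once 74% of the stretch of the path in which the bonds change lies behind, the electronic energy at B3LYP-D3(BJ)/def2-SVP in the gas phase has come to 26.7 kcal/mol below the complex of the two partners; C4-C2 measures 1.48 Å (bond order 1.06), C1-C5 measures 1.47 Å (1.11), C4-N7 measures 1.79 Å (0.56), N6-C1 measures 1.80 Å (0.57).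

The path goes on beyond the point at 74% of that stretch: the energy there is still 70.1 kcal/mol above the minimum at the product end of the path. The step comes out with a -96.8 kcal/mol reaction energy in electronic energy between the minima at the two ends of the path at B3LYP-D3(BJ)/def2-SVP in the gas phase.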